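`CO[C:2](=O)[C@@:5]1(C)[CH:6]=[CH:9][C:7]([N+](=O)[O-])=[CH:3]1`

Notes for later, so I can rebuild this from the drawing alone. C5 is the ring carbon to watch: it carries a methyl group and an ester group, and the ester is joined to it through its carbonyl carbon, C2. C5 has four single bonds and holds no hydrogen. On one side of it sits C6, which bears one hydrogen and is doubly bonded to C9. On the other side sits C3, which bears one hydrogen and is doubly bonded to C7, and C7 holds the nitro group. C9 closes the loop by a single bond to C7. The ring is a five-membered carbon ring.

The step as drawn: `CO[C:2](=O)[C@@:5]1(C)[CH:6]=[CH:9][C:7]([N+](=O)[O-])=[CH:3]1>>CO[C:2](=O)[C@@H:6]1[C:5](C)=[CH:3][C:7]([N+](=O)[O-])=[CH:9]1`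

The step drawn here, read from left to right, is a [1,5]-sigmatropic shift of an acyl group around a cyclopentadiene ring.

Reading the two sides against each other: the ester carbon C2 sits on C5 at the left and on C6 at the right, so C2-C5 breaks and C2-C6 forms. The methyl group stays on C5, the nitro group stays on C7, and C6 keeps its hydrogen. The double bonds move as well: C5-C3 rises to a double bond, C9-C7 rises to a double bond, C6-C9 drops to a single bond, and C7-C3 drops to a single bond. On the right, C6 is the ring carbon with four single bonds, the role C5 had on the left.

Conventions for these notes. What follows is electronic energy at B3LYP-D3(BJ)/def2-SVP in the gas phase wherever nothing else is named, with each barrier counted from the minimum at the reactant end of the path. Bond orders are Wiberg bond orders in the IAO basis.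

What I want from the path: the place of its top, the height of that top, and where C2 stands between C5 and C6 on the way.

Follow C2, with an eye on its distance to C6 and to C5: 26% into the stretch of the path in which the bonds change, the electronic energy at B3LYP-D3(BJ)/def2-SVP in the gas phase stands at 17.3 kcal/mol above the minimum at the reactant end of the path; C2-C6 is 2.09 Å long (bond order 0.14), C2-C5 is 1.69 Å long (0.74).

Where does the transition state lie? The transition state comes at 48% of the stretch of the path in which the bonds change.

And how far have the bond changes come there? Judged by how far the bond changes have come at the transition state, 49% on average (under 40% early, over 60% late), the transition state is central; the per cent of the stretch says where it lies on the way, which is another measure.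

How high does that top stand? In the calculation the climb comes out as a 27.2 kcal/mol barrier in electronic energy above the minimum at the reactant end of the path at B3LYP-D3(BJ)/def2-SVP in the gas phase. Beside it stands a 29.5 kcal/mol barrier in electronic energy above the minimum at the reactant end of the path at ωB97M-V/def2-TZVP//B3LYP-D3(BJ)/def2-SVP in the gas phase.

The path has a single stage.

Back to C2, with C6 and C5 in view: 75% into the stretch of the path in which the bonds change, the electronic energy at B3LYP-D3(BJ)/def2-SVP in the gas phase stands at 14.0 kcal/mol above the minimum at the reactant end of the path; C2-C6 is 1.64 Å long (bond order 0.81), C2-C5 is 2.13 Å long (0.11).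

At 75% of that stretch the path is not yet at its end: the energy there lies 17.7 kcal/mol above the minimum at the product end of the path. The calculation has a reaction energy in electronic energy between the minima at the two ends of the path at B3LYP-D3(BJ)/def2-SVP in the gas phase that comes to -3.7 kcal/mol.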